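The drawing: `O=C([C@@H](C)N1C(=O)/C(SC1=O)=C/c1ccc(cc1)F)NOC[CH:5]=[CH2:2].c1([C:7]#[N+:1][O-:9])ccc(cc1)F>>[N:1]1[O:9][C@H:5](CONC([C@H](N2C(/C(SC2=O)=C/c2ccc(cc2)F)=O)C)=O)[CH2:2][C:7]=1c1ccc(cc1)F`. The forecaster's first thought was that the alkene of the substrate would get little electronic help, with only an allylic oxygen on it. As drawn, the step is a cycloaddition of a nitrile oxide to a terminal alkene.

In the substrate, C2 is the terminal carbon of the alkene, and C5 bears a methylene group joined to an oxygen. In the fluorophenyl nitrile oxide, C7 bears the aryl ring and is joined to N1, which carries O9. Two bonds form, C2-C7 and C5-O9. The product carries a five-membered ring in which a nitrogen and an oxygen sit side by side.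

In the forecaster's view the fluorine on the ring should change the nitrile oxide little. The forecaster judged that the barrier should resemble that of a simple aryl nitrile oxide adding to propene. The forecaster reasoned that the large substrate should make weak contacts with the incoming dipole through its thiazolidinedione ring, its benzylidene arene and its amide hydrogen. The forecaster expected those contacts to bring the transition state down relative to the separated partners. The forecaster reasoned that C2-C7 should be the shorter of the two new bonds at the transition state, because C2 would be unhindered and C7 would carry a large orbital coefficient. The forecaster expected C5-O9 to be the longer one, because O9 would bond to the more substituted carbon and its lone pairs would repel the alkene electrons.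

The source of both geometries and energies is OrbMol v2, a neural network potential. The potential approximates ωB97M-V with def2-TZVPD. Geometries and energies both carry a correction from a small network taught on similar steps at the potential's target DFT level. The zero is the separated molecules, with gas-phase electronic energy.

The height of the step comes next. The step has a barrier that comes to 6.0 kcal/mol, and the blind forecast of 9.0 kcal/mol for the barrier turned out 3.0 kcal/mol too high. The balance of the step is an energy change of -56.5 kcal/mol between the separate, relaxed molecules of both sides. A single initial conformer lies behind the barrier.

How far have the bonds changed at the saddle point? Bond orders (Wiberg) and charges are those of GFN2-xTB. The two new bonds show a C2-C7 bond order of 0.27 at the saddle and a C5-O9 bond order of 0.17. In the alkene unit and the nitrile oxide unit, the saddle point shows a C2-C5 bond order of 1.69, a C7-N1 bond order of 2.06 and an N1-O9 bond order of 1.35. On the two partners, the substrate has given up electron density at the saddle point, and the fluorophenyl nitrile oxide has taken up electron density at the saddle point.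

Now the distances. The product has C2-C7 of length 1.51 Å in the path's last minimum and C5-O9 at 1.45 Å at the end of the path. The computed saddle point shows a C2-C7 separation of 2.18 Å in the transition structure, and the guess of 2.22 Å for C2-C7 proved 0.04 Å too long. The carbon-oxygen bond there shows a C5-O9 separation of 2.32 Å in the transition structure, and the forecast of 2.40 Å for C5-O9 was 0.08 Å too long. Not drawn is a hydrogen bond at all three points, from a hydrogen on nitrogen to O9.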